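`C[N:6](C)CC1CC1.C[CH2:8][Br:7]`

Two methyl groups and a methylene arm sit on N6 of the amine `C[N:6](C)CC1CC1`. The arm ends in a ring of three carbon atoms. In the partner `C[CH2:8][Br:7]`, C8 is a methylene carbon that bears a methyl group and Br7.

On the right of the arrow stand `C[N+:6](C)(CC1CC1)[CH2:8]C` and `[Br-:7]`. N6 now carries four carbon groups and a positive formal charge, Br7 stands alone as an anion with a negative formal charge, and C8 links N6 to its methyl group. The left side carries no formal charge at all. The ring and the methyl groups are drawn unchanged on both sides. Two bonds are at stake in the same step: N6-C8 forms and C8-Br7 breaks. C8 is the atom that the two bonds share.

The step drawn here, read from left to right, is a Menshutkin reaction (an amine with an alkyl halide).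

The path has a single stage.

To follow the step along its path, two conventions come in. Here energies are given in electronic energy at B3LYP-D3(BJ)/ma-def2-SVP (with p functions on hydrogen) in a conductor-like polarizable continuum model of acetonitrile, unless something else is named, and a barrier is counted from the complex of the two partners; the geometries were optimised in that medium too. Bond orders are Wiberg bond orders in the IAO basis.

How far apart do N6 and C8 stand, and how long is C8-Br7, at a point near the start of the stretch in which the bonds change?

4% into the stretch of the path in which the bonds change, the electronic energy at B3LYP-D3(BJ)/ma-def2-SVP (with p functions on hydrogen) in a conductor-like polarizable continuum model of acetonitrile stands at 2.8 kcal/mol above the complex of the two partners; N6-C8 is 2.69 Å long (bond order 0.05), C8-Br7 is 2.10 Å long (0.86).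

The atoms to keep an eye on stay N6, C8 and Br7. Where does the transition state lie? The transition state lies at 38% of the stretch of the path in which the bonds change.

How high does that saddle point stand above the complex of the two partners? The calculation finds an 8.1 kcal/mol barrier in electronic energy above the complex of the two partners at B3LYP-D3(BJ)/ma-def2-SVP (with p functions on hydrogen) in a conductor-like polarizable continuum model of acetonitrile. Beside it stands a 13.1 kcal/mol barrier in electronic energy above the complex of the two partners at ωB97M-V/def2-TZVP//B3LYP-D3(BJ)/ma-def2-SVP (with p functions on hydrogen) in a conductor-like polarizable continuum model of acetonitrile.

How far have the two changing bonds moved at that saddle point, counted over both? The two forming and breaking bonds have made 37% of their change in bond order at the transition state, on average: by that measure (under 40% early, over 60% late) it is early; where it lies on the way, in per cent of the stretch, is another measure.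

Which lengths and bond orders do N6-C8 and C8-Br7 show at a point close to where that stretch runs out? 98% into the stretch of the path in which the bonds change, the electronic energy at B3LYP-D3(BJ)/ma-def2-SVP (with p functions on hydrogen) in a conductor-like polarizable continuum model of acetonitrile stands at 15.8 kcal/mol below the complex of the two partners; N6-C8 is 1.67 Å long (bond order 0.84), C8-Br7 is 2.97 Å long (0.04).

At 98% of that stretch the path is not yet at its end: the energy there lies 15.1 kcal/mol above the minimum at the product end of the path. For the step as a whole, the calculation gives a reaction energy in electronic energy between the minima at the two ends of the path at B3LYP-D3(BJ)/ma-def2-SVP (with p functions on hydrogen) in a conductor-like polarizable continuum model of acetonitrile that comes to -30.9 kcal/mol.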